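Let me see what I have. The reactant is `C=C/[C:6](=[CH:9]\[CH:7]=[CH:2]/[CH3:4])C(F)(F)F`. C6 carries the trifluoromethyl group and a vinyl group, and it is double-bonded to C9. From C9 the chain runs on through C7 and C2 to C4, a methyl carbon at the other end. C4 holds H4. The product is `[CH2:4]=[CH:2]/[CH:7]=[CH:9]\[C@@H:6](C=C)C(F)(F)F`. There C6 holds the former H4 beside the trifluoromethyl group, the vinyl group and the chain, and C4 has become a methylene end. So the step is one hydrogen moving between the two ends of the chain. H4-C4 breaks. H4-C6 forms. C4-C2 rises to a double bond. C7-C9 rises to a double bond. C2-C7 drops to a single bond. C9-C6 drops to a single bond.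

I take the saddle point and the minima on both sides as optimised at B3LYP-D3(BJ)/def2-SVP. Every other level I use is a single point on those structures. Two questions stay open. How high is this barrier? How far does the number differ from level to level?

What follows is electronic energy at B3LYP-D3(BJ)/def2-SVP in the gas phase wherever nothing else is named, with each barrier counted from the reactant at its lowest located minimum. The calculation gives a 39.9 kcal/mol barrier in electronic energy above the reactant at its lowest located minimum at B3LYP-D3(BJ)/def2-SVP in the gas phase. Now I swap the basis set alone, and I get a 41.4 kcal/mol barrier in electronic energy above the reactant at its lowest located minimum at B3LYP-D3(BJ)/6-31G(d)//B3LYP-D3(BJ)/def2-SVP in the gas phase. Next I change the functional and return to the basis set I began with, which brings a 37.9 kcal/mol barrier in electronic energy above the reactant at its lowest located minimum at PBE0-D3(BJ)/def2-SVP//B3LYP-D3(BJ)/def2-SVP in the gas phase. With that same functional I swap the basis set again and reach a 38.7 kcal/mol barrier in electronic energy above the reactant at its lowest located minimum at PBE0-D3(BJ)/def2-TZVP//B3LYP-D3(BJ)/def2-SVP in the gas phase. The final level I try on this saddle point returns a 41.3 kcal/mol barrier in electronic energy above the reactant at its lowest located minimum at ωB97M-V/def2-TZVP//B3LYP-D3(BJ)/def2-SVP in the gas phase.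

Now the two ends of the step. What lies between reactant and product? I start again from the level of the geometry, with a reaction energy of 7.3 kcal/mol in electronic energy between the separate, relaxed molecules of the two sides at B3LYP-D3(BJ)/def2-SVP in the gas phase. The swapped basis set brings a reaction energy of 8.0 kcal/mol in electronic energy between the separate, relaxed molecules of the two sides at B3LYP-D3(BJ)/6-31G(d)//B3LYP-D3(BJ)/def2-SVP in the gas phase. I move on and find a reaction energy of 7.4 kcal/mol in electronic energy between the separate, relaxed molecules of the two sides at PBE0-D3(BJ)/def2-SVP//B3LYP-D3(BJ)/def2-SVP in the gas phase. The next entry is a reaction energy of 6.6 kcal/mol in electronic energy between the separate, relaxed molecules of the two sides at PBE0-D3(BJ)/def2-TZVP//B3LYP-D3(BJ)/def2-SVP in the gas phase. I close this round with a reaction energy of 3.9 kcal/mol in electronic energy between the separate, relaxed molecules of the two sides at ωB97M-V/def2-TZVP//B3LYP-D3(BJ)/def2-SVP in the gas phase.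

What is each shift of the barrier from the geometry's own level? I keep the same order. For the swapped basis set, set against B3LYP-D3(BJ)/def2-SVP, B3LYP-D3(BJ)/6-31G(d)//B3LYP-D3(BJ)/def2-SVP raises the barrier, counted from the reactant at its lowest located minimum, by 1.5 kcal/mol, both in electronic energy in the gas phase. For the changed functional, set against B3LYP-D3(BJ)/def2-SVP, PBE0-D3(BJ)/def2-SVP//B3LYP-D3(BJ)/def2-SVP lowers the barrier, counted from the reactant at its lowest located minimum, by 1.9 kcal/mol, both in electronic energy in the gas phase. I take the next level, and set against B3LYP-D3(BJ)/def2-SVP, PBE0-D3(BJ)/def2-TZVP//B3LYP-D3(BJ)/def2-SVP lowers the barrier, counted from the reactant at its lowest located minimum, by 1.2 kcal/mol, both in electronic energy in the gas phase. I end on the final level, where set against B3LYP-D3(BJ)/def2-SVP, ωB97M-V/def2-TZVP//B3LYP-D3(BJ)/def2-SVP raises the barrier, counted from the reactant at its lowest located minimum, by 1.4 kcal/mol, both in electronic energy in the gas phase.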